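`Br[C:9]([CH:2]=[CH2:7])=[CH2:5].CC(C)(C)[C:3](c1ccccc1)=[S:6]`

Which ring of atoms carries the bond changes in this step? At the saddle point the reacting atoms C5, C9, C2, C7, S6 and C3 form a ring of six, and you can find each of them in the reaction as drawn: `Br[C:9]([CH:2]=[CH2:7])=[CH2:5].CC(C)(C)[C:3](c1ccccc1)=[S:6]>>CC(C)(C)[C@:3]1(c2ccccc2)[CH2:5][C:9](Br)=[CH:2][CH2:7][S:6]1`. The step drawn here, read from left to right, is a hetero-Diels-Alder reaction of a diene with a thiocarbonyl compound.

Take the two molecules in turn. What is the diene? It is `Br[C:9]([CH:2]=[CH2:7])=[CH2:5]`, a chain of four carbons running C5, C9, C2, C7, with double bonds at C5-C9 and C2-C7 and a single bond at C9-C2. C5 and C7 are its two methylene ends, C2 carries one hydrogen, and C9 carries the bromine. And its partner? That is `CC(C)(C)[C:3](c1ccccc1)=[S:6]`, where C3 is double-bonded to S6 and bears a tert-butyl group and a phenyl group.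

Which bonds are new? Two bonds form: C5-C3 forms between one methylene end of the diene and the thiocarbonyl carbon, and C7-S6 forms between the other methylene end and the sulfur. What becomes of the double bonds you began with? C3-S6 drops to a single bond, C5-C9 drops to a single bond and C2-C7 drops to a single bond, while C9-C2 rises to a double bond. The transition state is endo, with the phenyl group as the reference group. The product has one new ring. In it S6 bears C3 and C7 through single bonds, and C3 bears the tert-butyl group, the phenyl group, C5 and S6, four different neighbours, drawn with one defined configuration.

Both barriers count from the separated molecules, at B3LYP-D3(BJ)/def2-SVP, with geometries and harmonic frequencies of that level, as ideal gases at 298.15 K and 1 atm each; in this class two molecules meet at the saddle point. Zero-point energy, thermal enthalpy and entropy all change on the way up; the first two changes, and minus the temperature times the third, make the electronic barrier a free energy of activation. In electronic energy the barrier is 8.9 kcal/mol, in free energy 23.9 kcal/mol: this step's correction comes to +15.0 kcal/mol. Taken alone the entropy term amounts to +14.3 kcal/mol; joining two freely moving molecules into one unit at the saddle point trades translation and rotation for vibration. The class is counted over 148 steps: their median correction is +14.7 kcal/mol, and four in five of them fall between +13.8 kcal/mol and +15.8 kcal/mol; the step told here lies inside that range. The electronic barrier of a further step, raised by 14.7 kcal/mol, estimates the barrier in free energy; the margin, 1.1 kcal/mol, was enough for at least four in five counted steps. This step's own sum, 23.6 kcal/mol, misses the computed 23.9 kcal/mol by 0.3 kcal/mol: inside the margin.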